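Two bonds have to be made in `Fc1ccc([C:7]#[N+:2][O-:8])cc1.C[C:3]#[C:5]Br>>C[c:3]1[c:7](-c2ccc(F)cc2)[n:2][o:8][c:5]1Br`: C7-C3 and O8-C5. The step drawn here, read from left to right, is a 1,3-dipolar cycloaddition of a nitrile oxide to an alkyne. The left side holds two molecules. The nitrile oxide `[O-:8][N+:2]#[C:7]c1ccc(F)cc1` has the chain C7, N2, O8, with a triple bond C7-N2, a formal positive charge on N2 and a formal negative charge on O8. C7 carries a phenyl ring, and that ring bears a fluorine atom para to C7. The alkyne `C[C:3]#[C:5]Br` has its triple bond between C3 and C5; C3 carries a methyl group and C5 a bromine atom. The right side holds one molecule, `C[c:3]1[c:7](-c2ccc(F)cc2)[n:2][o:8][c:5]1Br`, an isoxazole with no formal charges. Its ring has five atoms, in the sequence C3, C7, N2, O8, C5. The new bond C7-C3 joins the aryl-bearing carbon to the methyl-bearing carbon. The new bond O8-C5 joins the oxygen to the bromine-bearing carbon. No atom loses a drawn neighbour. In a Kekulé drawing of the product, C7-N2 and C3-C5 are double bonds of the ring. Only the level of the energy changes: the geometries are those of B3LYP-D3(BJ)/def2-SVP; the energies are electronic, in the gas phase; a reaction energy is the difference between the separate, relaxed molecules of the two sides. The reaction energy of this step is -72.5 kcal/mol at B3LYP/def2-SVP, -80.3 kcal/mol at B3LYP-D3(BJ)/def2-SVP; that is a shift of -7.8 kcal/mol. Among the 231 steps counted for this class, the shift has its median at -7.0 kcal/mol; -8.5 kcal/mol to -5.4 kcal/mol holds eight of ten; this step, one of those counted, lies inside that span. Given a further step of the class, the reaction energy at B3LYP-D3(BJ)/def2-SVP is estimated as the one at B3LYP/def2-SVP less 7.0 kcal/mol, with a margin of 1.6 kcal/mol, as far as that span reaches from the median; it is the shift's spread that the margin measures: how near either level comes to the true value is another matter. Applied to this step, the rule turns -72.5 kcal/mol into -79.5 kcal/mol (less 7.0 kcal/mol); the value computed at B3LYP-D3(BJ)/def2-SVP is -80.3 kcal/mol; 0.8 kcal/mol apart, inside the margin.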